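The reaction `C[C:6](C)=[CH:2]N.C[CH2:8][CH:1]=O>>C[C:6](C)([C@H:2](N)[CH:1]=O)[CH2:8]C` has two methyl groups on C6 and an amino group on C2, at the two ends of a carbon-carbon double bond, and a methyl group on C8, next to the aldehyde carbon C1. Two carbon-carbon bonds form, a carbon-carbon bond breaks and a carbon-carbon double bond becomes a single bond: this step and the other members of its class, steps that start from two molecules, taken from a public data set and computed anew, share this pattern of bonds. The class takes in which changing bonds share an atom and leaves out all else in a structure; in size the members go up to 10 non-hydrogen atoms. The enamine `C[C:6](C)=[CH:2]N` holds its double bond between C6 and C2, and C2 also bears one hydrogen. The aldehyde `C[CH2:8][CH:1]=O` is propanal, with its oxygen and one hydrogen on C1 and two hydrogens on C8. The C8-C1 bond breaks, and this parts the propanal into an ethyl unit, made up of C8 and its methyl group, and a formyl unit, made up of C1 with its oxygen and hydrogen. The C8-C6 bond forms and attaches the ethyl unit to C6. The C1-C2 bond forms and attaches the formyl unit to C2. The C6-C2 bond drops to a single bond. At the saddle point, C1, C2, C6 and C8 form a ring of four atoms. In the product `C[CH2:8][C:6](C)(C)[C@H:2](N)[CH:1]=O`, C6 bears four carbon groups, and C2 is a stereocentre bearing the amino group, the formyl group and one hydrogen. One level throughout, B3LYP-D3(BJ)/def2-SVP, gas phase, geometries and harmonic frequencies included; in this class two molecules meet at the saddle point; each barrier is taken from the separated molecules. To the electronic barrier is added the change in zero-point energy, the energy that a molecule's vibrations keep even at absolute zero. For this step the calculation gives 59.9 kcal/mol in electronic energy and 61.1 kcal/mol with zero-point energy: its correction is +1.2 kcal/mol. Four in five of 186 counted steps of the class show a correction from +0.1 kcal/mol to +1.5 kcal/mol, median +0.9 kcal/mol; this step's correction lies inside that range. To estimate a further step of this class, add 0.9 kcal/mol to its electronic barrier and expect to be within 0.8 kcal/mol, as for at least four in five counted steps. For this step the sum is 60.8 kcal/mol, the computed barrier 61.1 kcal/mol: a gap of 0.3 kcal/mol, inside the margin.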